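Groups at the reacting atoms: in `[N-:9]=[N+:3]=[O:1].C=CCN1C(=O)[CH:5]=[CH:8]C1=O>>C=CCN1C(=O)[C@H:5]2[O:1][N:3]=[N:9][C@H:8]2C1=O`, C5 and C8 are the two alkene carbons of the ring, and each carries one hydrogen and one carbonyl carbon. The step drawn here, read from left to right, is a 1,3-dipolar cycloaddition of nitrous oxide to an alkene.

The alkene partner is a cyclic imide, a five-membered ring of one nitrogen, two carbonyl carbons and the two alkene carbons. The ring nitrogen bears an allyl group, whose terminal alkene is drawn unchanged on both sides of the arrow. C5 and C8 carry the same groups, so as drawn the two ends of the reacting alkene are alike within the ring.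

The other molecule is nitrous oxide, an unbranched chain of three atoms in the order N9, N3, O1. It is drawn with two double bonds, a formal negative charge on N9 and a formal positive charge on N3, and O1 carries no formal charge.

The two ends of that chain meet the alkene carbons: O1-C5 forms and N9-C8 forms, giving two new bonds. O1-N3 drops to a single bond, and C5-C8 drops to a single bond. N9-N3 is drawn double on both sides of the arrow. At the saddle point the reacting atoms O1, N3, N9, C8 and C5 form a ring of five atoms.

The product has a new five-membered ring of one oxygen, two nitrogens and two carbons, fused to the imide ring along C5-C8. C5 now bears O1 and C8 bears N9, each with its hydrogen and carbonyl carbon still in place, and both are drawn as stereocentres. The formal charges are gone.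

Geometries from B3LYP-D3(BJ)/def2-SVP; on them electronic energies in the gas phase, barriers from the separated molecules. Between B3LYP-D3(BJ)/def2-SVP and ωB97M-V/def2-TZVP this step's barrier moves by +4.9 kcal/mol: from 24.4 kcal/mol to 29.3 kcal/mol. The 75 steps of its class computed alike show +4.9 kcal/mol in the median for that change, eight of ten between +3.8 kcal/mol and +5.8 kcal/mol: this step lies inside that span. Add the class's median to a barrier at B3LYP-D3(BJ)/def2-SVP: in eight of ten or more of these steps the sum lay within 1.1 kcal/mol of the barrier at ωB97M-V/def2-TZVP; on a next step of the class allow for as much. On this step itself 24.4 kcal/mol with the median added gives 29.3 kcal/mol, 0.0 kcal/mol from the 29.3 kcal/mol at ωB97M-V/def2-TZVP: within that allowance.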